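`CC(=O)/[CH:5]=[N+:9](/C)[O-:8].N#CC[N:2]=[CH2:7]`

The ring of atoms in which the bonds change holds five reacting atoms at the saddle point, C5, N9, O8, C7 and N2, and they come from the two molecules on the left of this reaction: `CC(=O)/[CH:5]=[N+:9](/C)[O-:8].N#CC[N:2]=[CH2:7]>>CC(=O)[C@@H:5]1[N:9](C)[O:8][CH2:7][N:2]1CC#N`.

The step drawn here, read from left to right, is a 1,3-dipolar cycloaddition of a nitrone to an imine.

What does the nitrone carry at its reacting atoms? C5 bears a hydrogen and an acetyl group and is double-bonded to N9. N9 bears a methyl group, a formal positive charge and O8, and O8 holds a formal negative charge.

And the imine? N2 is double-bonded to C7, a methylene carbon, and bears a cyanomethyl group.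

Which bonds change? Two bonds form, C5-N2 and O8-C7. C5-N9 drops to a single bond, and N2-C7 drops to a single bond.

What is new in the product? The new bonds close a ring, in which C5 is a stereocentre and N9 and O8 are free of formal charge.

In which shape do the two molecules meet? The saddle point is exo, with the cyanomethyl group on N2 pointing away from N9, and s-trans, with the oxygen of the carbonyl group on C5 on the side of its bond to C5 away from the double bond C5-N9.

Both barriers start from the separated molecules; B3LYP-D3(BJ)/def2-SVP is the level of geometries, harmonic frequencies and energies alike; the gases are ideal, 1 atm each, 298.15 K; in this class two molecules meet at the saddle point. To the electronic barrier are added the changes in zero-point energy and thermal enthalpy and the entropy term, which is minus the temperature times the change in entropy. This step has an electronic barrier of 10.9 kcal/mol; in free energy it stands at 26.0 kcal/mol: a correction of +15.1 kcal/mol. At the saddle point the two partners travel and tumble as one body; the free motion that is lost shows in the entropy term, +14.3 kcal/mol by itself. With 65 of the class's steps counted the median correction is +15.0 kcal/mol; four in five range from +14.4 kcal/mol to +15.8 kcal/mol; the step told here lies inside that range. Expect a further step's barrier in free energy to be its electronic barrier plus 15.0 kcal/mol, with a margin of 0.8 kcal/mol, as in at least four of five counted steps of the class. On this step the rule predicts 25.9 kcal/mol, the calculation finds 26.0 kcal/mol, 0.1 kcal/mol away, inside the margin.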